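What happens, bond by bond, when these two molecules meet, and how high is the climb?

The two sides of the drawing are `CC[O:2][C:8]CC(F)F.CC[SiH3:9]>>CC[O:2][C@@H:8](CC(F)F)[SiH2:9]CC`. Begin with the groups on the reacting atoms. C8 has just two neighbours: O2, which carries an ethyl group, and a methylene carbon that leads on to a difluoromethyl group. Si9 carries an ethyl group, H9 and two further hydrogens. As drawn, from left to right, this step is an insertion of a singlet carbene into the Si-H bond of a hydrosilane. Partner A is `CC[O:2][C:8]CC(F)F`, which bears O2 and C8, and partner B is `CC[SiH3:9]`, which bears H9 and Si9. As drawn, C8-Si9 forms, C8-H9 forms and Si9-H9 breaks, so H9 moves from silicon to carbon.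

How long are these three bonds at the transition state? The optimised structure has 2.30 Å for C8-Si9 and 2.05 Å for C8-H9 and 1.53 Å for Si9-H9 at the transition state. The ends of the path have C8-Si9 measuring 1.92 Å at the product end of the path, C8-H9 measuring 1.11 Å and Si9-H9 measuring 1.49 Å at the reactant end of the path.

By bond order is meant the Wiberg bond order in the IAO basis, by charge the IAO charge, at B3LYP-D3(BJ)/def2-SVP. How far has each bond come? C8-Si9 has covered 37% of the way to its product bond order at the transition state, and C8-H9 has covered 15% of the way to its product bond order. For the bond that breaks, Si9-H9 has covered 19% of the way to its product bond order. Which of the two new bonds on C8 has come further? At the transition state, C8-Si9 is further along than C8-H9, because the bond order of C8-Si9 at the transition state, 0.37, is larger than that of C8-H9, 0.15. Where on the path does that place the transition state? On average the three forming and breaking bonds stand at 24% of their change in bond order at the transition state, and the transition state is early.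

Which partner gives electrons, and which takes them up? Partner A has given up 0.08 e of charge at the transition state, and partner B has taken up 0.08 e of charge at the transition state. Which motion carries the system across the saddle point? The saddle point has a single imaginary frequency of 125i cm-1. Of the stretching of the three forming and breaking bonds in the imaginary mode, C8-Si9 makes up 57%.

How high is the climb, then? The level is ωB97M-V/def2-TZVP//B3LYP-D3(BJ)/def2-SVP in the gas phase, the energies are given in electronic energy and a barrier is counted from the complex of the two partners, unless something else is named. The calculation gives a barrier that comes to 3.1 kcal/mol above the complex of the two partners, in electronic energy at ωB97M-V/def2-TZVP//B3LYP-D3(BJ)/def2-SVP in the gas phase. What does it cost to bend each partner into shape? The electronic distortion energy of partner B at B3LYP-D3(BJ)/def2-SVP in the gas phase, 5.8 kcal/mol, is larger than that of partner A, 1.0 kcal/mol. Against that cost stands an electronic interaction energy of -9.1 kcal/mol between the two distorted partners at the transition state at B3LYP-D3(BJ)/def2-SVP in the gas phase. Where does the step end? The step comes out with a -66.0 kcal/mol reaction energy between the minima at the two ends of the path, in electronic energy at ωB97M-V/def2-TZVP//B3LYP-D3(BJ)/def2-SVP in the gas phase.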